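Look at what sits on the reacting atoms in `CC[C:9](=[CH2:1])[CH2:5][S@+:2](C)[CH-:4]C(=O)OC>>CC[C:9]([CH2:1][C@@H:4](C(=O)OC)[S:2]C)=[CH2:5]`: on the left, C4 has one hydrogen, a formal negative charge and a methyl ester group, and next to it S2 has the formal positive charge and a methyl group, with bonds to C4 and to the methylene carbon C5. The step drawn here, read from left to right, is a [2,3]-sigmatropic rearrangement of an allylic sulfonium or ammonium ylide.

C5 is joined to C9, and C9 carries an ethyl group and a double bond to the methylene end C1. The starting material is neutral overall, with the plus on sulfur right beside the minus on carbon, and S2 is drawn as a defined stereocentre. The product is a thioether and methyl ester with no formal charges. C1-C4 forms, a new carbon-carbon bond between the methylene end and the ylide carbon. C5-S2 breaks. C9-C5 rises to a double bond, and C1-C9 drops to a single bond. In the product, C4 is a defined stereocentre carrying one hydrogen, the ester group, S2 with its methyl group, and C1, a methylene link to C9. C5 is a methylene end on C9.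

Each reaction energy is taken between the reactant and the product, each at its lowest located minimum; the geometries come from B3LYP-D3(BJ)/def2-SVP and stay the same at both levels; electronic energies in the gas phase are used throughout. For this step the calculation gives a reaction energy of -36.7 kcal/mol at B3LYP-D3(BJ)/def2-SVP and of -31.1 kcal/mol at B3LYP-D3(BJ)/def2-TZVP; the shift is +5.6 kcal/mol. Within the class, over 67 counted steps, the median shift is +5.5 kcal/mol, with eight of ten between +1.5 kcal/mol and +6.6 kcal/mol; this step is among those counted and lies inside that span. Given a further step of the class, its reaction energy at B3LYP-D3(BJ)/def2-SVP plus 5.5 kcal/mol stands for the one at B3LYP-D3(BJ)/def2-TZVP; 4.0 kcal/mol is the margin (how far that span reaches from its median); what the margin covers is the shift's spread among the counted steps, not the error of either level; a margin of more than half the median (4.0 kcal/mol on 5.5 kcal/mol) leaves the sign of the shift settled in eight cases of ten and its size open between +1.5 kcal/mol and +6.6 kcal/mol: what carries over is which way, not how far. For this step the rule yields -36.7 kcal/mol plus 5.5 kcal/mol, that is -31.2 kcal/mol, where B3LYP-D3(BJ)/def2-TZVP gives -31.1 kcal/mol; the difference, 0.1 kcal/mol, is inside the margin; taken over unchanged, the value at B3LYP-D3(BJ)/def2-SVP would lie 5.6 kcal/mol from the one at B3LYP-D3(BJ)/def2-TZVP.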